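I start with what the forecaster could see. It had the structures, the bonds that change, the level and the medium. It had no number from the calculation, and neither do I yet. I write the step down: `CC(C)(C)[SiH2:4][CH2:9][C:7]#[N:6]>>CC(C)(C)[SiH2:4][N:6]=[C:7]=[CH2:9]`. The step drawn here, read from left to right, is a 1,3 shift of silicon from carbon to nitrogen in alpha-silyl nitriles.

I read the left side first. Si4 carries a tert-butyl group and two hydrogens. Si4 is bonded to C9, a methylene carbon. C9 is bonded to C7, and C7 is triple-bonded to N6. Now the right side. Si4 is bonded to N6, and C7 has a double bond to N6 and a double bond to C9. I commit to that reading. The Si4-N6 bond forms and the Si4-C9 bond breaks. C9-C7 rises to a double bond. C7-N6 drops to a double bond.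

Next I follow the forecaster from these structures. The forecaster pictured a saddle point with Si4 bridging C9 and N6 across C7. The forecaster reasoned that the linear chain from C9 to N6 would have to bend. Silicon should suit this shift because it could expand its coordination and hold both partners at once. The forecaster argued that the carbon-silicon bond given up would be weaker than the nitrogen-silicon bond gained. The bending should cost energy, and the long slide of the silicon should cost energy too. The forecaster weighed these and guessed a figure for the barrier. Si4-C9 should be stretched beyond a normal single bond at the saddle point. Si4-N6 should still be somewhat longer there than in the product. The forecaster assumed that the two ends of the path would be of broadly similar stability. It reasoned that bond breaking and bond making would be roughly balanced. It concluded that the transition state would be central.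

Now I turn to the calculation, one question at a time. The setting, unless another is named: electronic energy, ωB97M-V/def2-TZVP//B3LYP-D3(BJ)/def2-SVP, the gas phase, with a barrier measured from the minimum at the reactant end of the path.

How high is the climb? The calculation gives a barrier that comes to 52.0 kcal/mol in electronic energy above the minimum at the reactant end of the path at ωB97M-V/def2-TZVP//B3LYP-D3(BJ)/def2-SVP in the gas phase. The blind forecast of 38.0 kcal/mol for the barrier in electronic energy above the minimum at the reactant end of the path at ωB97M-V/def2-TZVP//B3LYP-D3(BJ)/def2-SVP in the gas phase lies 14.0 kcal/mol under the calculated value.

What does the whole step carry in energy? I note a reaction energy that comes to 8.6 kcal/mol in electronic energy between the minima at the two ends of the path at ωB97M-V/def2-TZVP//B3LYP-D3(BJ)/def2-SVP in the gas phase. At this level the step is more uphill than the forecaster's guess of broadly similar stability suggested.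

Next I check the shape of the path. The path has a single stage. The optimised structure at the top has a single imaginary frequency of 391i cm-1.

I take the bond being lost. The path starts with an Si4-C9 distance of 1.92 Å at the reactant end of the path. At the top I find an Si4-C9 distance of 2.49 Å at the transition state. The forecast of 2.30 Å for Si4-C9 is 0.19 Å shorter than the calculated value.

Now the bond being made. The path ends with an Si4-N6 distance of 1.76 Å at the product end of the path. Back at the top I find an Si4-N6 distance of 2.19 Å at the transition state. The forecast of 2.05 Å for Si4-N6 is 0.14 Å shorter than the calculated value and counts as a hit.

Distances are settled, so I move to the electrons. The charges are IAO charges and the bond orders are of Wiberg's kind, in the IAO basis, at B3LYP-D3(BJ)/def2-SVP.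

I read the two drawn bonds at the top of the path. There I find a bond order of 0.26 for Si4-N6 at the transition state and a bond order of 0.23 for Si4-C9. The chain through C7 comes next. It carries a bond order of 1.34 for C9-C7 and a bond order of 2.31 for C7-N6.

Charges I take in pairs, each atom at both points. For the silicon I set Si4 with a charge of 0.79 e at the reactant end of the path beside Si4 with a charge of 0.94 e at the transition state. For the nitrogen I set N6 with a charge of -0.25 e at the reactant end of the path beside N6 with a charge of -0.36 e at the transition state. For the methylene carbon I set C9 with a charge of -0.55 e at the reactant end of the path beside C9 with a charge of -0.53 e at the transition state.

How does the motion over the top divide? Of the stretching of the two forming and breaking bonds in the imaginary mode, Si4-N6 makes up 46%. On the other side, of the stretching of the two forming and breaking bonds in the imaginary mode, Si4-C9 makes up 54%.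

How far has each bond come? Si4-N6 stands at 29% of its change in bond order at the transition state. Si4-C9 stands at 75% of its change in bond order. At the transition state, Si4-C9 is further along than Si4-N6. By this measure, bond breaking is further ahead of bond making than the forecaster's guess of a rough balance suggested. Taking the pair, on average the two forming and breaking bonds stand at 52% of their change in bond order at the transition state. The calculation also has a synchronicity of 0.56 at the transition state.

One question remains. Where on the path does the saddle point stand? The blind forecast that the transition state would be central holds: the saddle point is central.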